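`C/[N+:10]([CH2-:8])=[CH:5]/[C:9](C)=[O:2].CC(C)[C:4]#[CH:3]>>CC(C)[C:4]1=[CH:3][CH2:8][N:10](C)[C@@H:5]1[C:9](C)=[O:2]`

`CC/[CH:5]=[N+:10](/C)[CH2-:8].CC(C)[C:4]#[CH:3]>>CC[C@H:5]1[N:10](C)[CH2:8][CH:3]=[C:4]1C(C)C`

Each of the two reactions drawn here, read from left to right, is a 1,3-dipolar cycloaddition of an azomethine ylide to an alkyne.

The single change between the two structures lies on C5: the acetyl member bears an acetyl group there, its carbonyl carbon C9 bonded directly to C5 and double-bonded to O2, and the ethyl member bears an ethyl group in that position. C5 is itself a reacting atom, one that gains a bond, and the varied group stands directly on it. The rest of each ylide is drawn alike: C8 is a methylene end with a formal negative charge, N10 carries a formal positive charge and a methyl group, and N10 is double-bonded to C5, which also holds one hydrogen. The partner in both reactions is a terminal alkyne, with a hydrogen on C3 and an isopropyl group on C4. Two bonds form, C5-C4 and C8-C3, and no bond is drawn as breaking. C4-C3 drops to a double bond, and C5-N10 drops to a single bond. Each product is a neutral dihydropyrrole: a ring of five atoms, N10, C5, C4, C3 and C8, with the methyl group on N10, the isopropyl group on C4, and the acetyl or ethyl group on C5.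

No structure is optimised anew for either level: the geometries are those of B3LYP-D3(BJ)/def2-SVP; for either member a barrier is the height above the separated molecules; electronic energy and the gas phase apply to every barrier here; which barrier is the lower is said only for gaps over 1.0 kcal/mol.

At M06-2X/def2-TZVP one finds a barrier of 7.3 kcal/mol for the acetyl member and of 2.9 kcal/mol for the ethyl member: the two lie 4.4 kcal/mol apart, and the ethyl member has the lower barrier.

The barriers at ωB97M-V/def2-TZVP are 6.7 kcal/mol for the acetyl member and 2.5 kcal/mol for the ethyl member: the two lie 4.2 kcal/mol apart, and the ethyl member has the lower barrier.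

Going from M06-2X/def2-TZVP to ωB97M-V/def2-TZVP, the barrier of the acetyl member moves by -0.6 kcal/mol, that of the ethyl member by -0.4 kcal/mol; taken as the ethyl member's barrier less the acetyl member's, the gap is -4.4 kcal/mol at M06-2X/def2-TZVP and -4.2 kcal/mol at ωB97M-V/def2-TZVP, a move of 0.2 kcal/mol.

Across 178 counted pairs of 177 reactions in this class, 0.8 kcal/mol is the median size of a barrier's move and 0.2 kcal/mol that of a gap's; eight of ten gaps move by 0.3 kcal/mol or less; of the 111 pairs with a called gap at M06-2X/def2-TZVP the order is the same at ωB97M-V/def2-TZVP for 104, the other way round for none and too close to call for 7; the class's count takes in this pair too.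

Where a further pair of the class comes in, the gap at ωB97M-V/def2-TZVP is usually found within 0.3 kcal/mol of the gap at M06-2X/def2-TZVP; the barriers themselves move at least twice as far: 0.8 kcal/mol in the median against 0.2 kcal/mol; the 0.3 kcal/mol comes from the spread of the gaps' moves and says nothing of the error of either level.

Worked on this pair: a move of 0.2 kcal/mol, within the allowance of 0.3 kcal/mol; the order of the two holds, with the ethyl member the lower at M06-2X/def2-TZVP as at ωB97M-V/def2-TZVP.

How often such an estimate holds was counted on some computed cases of the class; for further cases it may hold less often.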